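How high is the barrier when this radical closes its ring?

The step as drawn: `C1CCN(CC1)CCn1c(CN2CCCCC2)cc(c([c:9]1)OC[CH:6]=[CH2:5])=O>>O=c1c2[c:9](n(c(c1)CN1CCCCC1)CCN1CCCCC1)[C@H:6]([CH2:5])CO2`. What happens here is an attack of an aryl radical on an allyl group that makes a five-membered ring.

Reading the structures: C9 is the radical carbon of the reactant, a ring carbon bonded to the ring nitrogen and to the ring carbon that carries the allyl ether oxygen. That oxygen leads through a methylene carbon to C6, the inner alkene carbon, and C5 is the terminal one. One bond forms, C6-C9, and nothing breaks as drawn. C5-C6 turns into a single bond, and in the product C5 is a methylene radical carbon outside the new ring. The new ring runs through C9, the oxygen-bearing ring carbon, the oxygen, the methylene carbon and C6. Next to C9, the ring nitrogen carries a two-carbon chain ending in a piperidine ring. The ring carbon on the far side of that nitrogen carries a piperidinylmethyl group.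

Open questions: how close do C6 and C9 get at the saddle point, and how much has the alkene bond stretched there?

For reference, the alkene has a C5-C6 separation of 1.32 Å at the path's reactant end. The calculation gives C6-C9 at 2.30 Å at the transition state, alongside C5-C6 measuring 1.35 Å in the transition structure. The closed ring has C6-C9 at 1.52 Å at the path's product end, alongside C5-C6 measuring 1.48 Å in the path's last minimum.

Now the energies. Behind the energies and geometries stands OrbMol v2, which is a neural network potential. For this step, gas-phase free energy (low modes after Grimme, 1 atm and 298 K) is meant, counted from the starting minimum.

This radical closes its ring over a barrier of 3.5 kcal/mol. The step comes with a reaction energy that comes to -29.4 kcal/mol from the first minimum to the last. The path was followed from one initial conformer. The potential approximates ωB97M-V in def2-TZVPD.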